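The 4-bromophenyl member is drawn as `Brc1ccc([S@:2]([S:8][CH3:6])=[O:1])cc1>>[CH2:6]=[S:8].Brc1ccc([S:2][OH:1])cc1`, and the (methoxycarbonyl)methyl member as `COC(=O)C[S@:2](=[O:1])[S:8][CH3:6]>>COC(=O)C[S:2][OH:1].[S:8]=[CH2:6]`. The pair shown is made of two reactions of a single class: each time, from left to right as drawn, a syn elimination of a thiosulfinate over five centres, giving a thiocarbonyl compound and a sulfenic acid.

The single change between the two structures is the group on S2: a 4-bromophenyl group in the 4-bromophenyl member, a (methoxycarbonyl)methyl group in the (methoxycarbonyl)methyl member. On the left-hand side of each reaction stands one molecule, in which S2 carries O1 and S8, and S8 carries a methyl group made of C6 and its hydrogens, H6 among them. On the right-hand side stand two molecules: the thiocarbonyl compound, made of S8 and the methylene carbon C6, and the sulfenic acid, in which S2 carries O1 and O1 carries the former H6. In both reactions H6-O1 forms as a new bond, H6-C6 breaks and S8-S2 breaks. C6-S8 rises to a double bond. S2-O1, drawn double on the left-hand side, drops to a single bond. The changed group sits directly on S2, an atom whose bonds change, on the left-hand side and in the sulfenic acid on the right-hand side. Its attached carbon is a ring carbon in the 4-bromophenyl member and a methylene carbon in the (methoxycarbonyl)methyl member; the bromine and the ester group stand further off from S2. The thiocarbonyl compound holds no part of the changed group.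

Which member has the lower, that is the more negative, reaction energy is said only for differences above 1.0 kcal/mol; the reaction energies compared are electronic ones, for the gas phase; either member's reaction energy is a difference between the separate, relaxed molecules of the two sides: right-hand side less left-hand side; structures are not part of the comparison: reactants and products are those optimised at B3LYP-D3(BJ)/def2-SVP for both levels. The reaction energies at B3LYP-D3(BJ)/def2-SVP are 20.7 kcal/mol (the 4-bromophenyl member) and 18.4 kcal/mol (the (methoxycarbonyl)methyl member); the difference comes to 2.3 kcal/mol, and the lower value belongs to the (methoxycarbonyl)methyl member. The 4-bromophenyl member's reaction energy at ωB97M-V/def2-TZVP amounts to 26.1 kcal/mol, the (methoxycarbonyl)methyl member's to 22.2 kcal/mol; the difference comes to 3.9 kcal/mol, and the lower value belongs to the (methoxycarbonyl)methyl member. Run the (methoxycarbonyl)methyl member's reaction forwards and the 4-bromophenyl member's backwards, on paper: the energy of that exchange is the (methoxycarbonyl)methyl member's reaction energy less the 4-bromophenyl member's. On going from B3LYP-D3(BJ)/def2-SVP to ωB97M-V/def2-TZVP the reaction energy of the 4-bromophenyl member shifts by +5.4 kcal/mol, the one of the (methoxycarbonyl)methyl member by +3.8 kcal/mol; with its sign, the difference is -2.3 kcal/mol before and -3.9 kcal/mol after the change, 1.6 kcal/mol apart. From 64 reactions of this class 82 pairs were formed and counted: one reaction energy shifts by 4.4 kcal/mol and a pair's difference by 1.2 kcal/mol (median sizes); in eight pairs out of ten the difference changes by 1.9 kcal/mol at most; a lower member is named at B3LYP-D3(BJ)/def2-SVP in 65 pairs; at ωB97M-V/def2-TZVP that member stays lower in 53, gives way in none, and the call is too close in 12; the pairs counted for the class include this pair. On a further pair from this class, carry the difference at B3LYP-D3(BJ)/def2-SVP over unchanged; eight times out of ten the difference at ωB97M-V/def2-TZVP lies within 1.9 kcal/mol of that; in 53 of the 65 ranked pairs the lower member stays the same; for a single reaction energy the median shift is 4.4 kcal/mol: at least twice a difference's 1.2 kcal/mol; whether either level is right in itself, these counts do not say. Held against that rule, this pair's difference changes by 1.6 kcal/mol, within the rule's 1.9 kcal/mol; at B3LYP-D3(BJ)/def2-SVP as at ωB97M-V/def2-TZVP, the lower reaction energy belongs to the (methoxycarbonyl)methyl member.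

How often such an estimate holds was counted on some computed cases of the class; for further cases it may hold less often.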